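`[N-:6]=[N+:4]=[O:1].CN(C)C(=O)[C:3](C)=[CH2:7]>>CN(C)C(=O)[C@:3]1(C)[O:1][N:4]=[N:6][CH2:7]1`

`[N-:6]=[N+:4]=[O:1].CC(=O)[C:3](C)=[CH2:7]>>CC(=O)[C@@:3]1(C)[O:1][N:4]=[N:6][CH2:7]1`

The pair shown is made of two reactions of a single class: each time, from left to right as drawn, a 1,3-dipolar cycloaddition of nitrous oxide to an alkene.

The single change between the two structures lies in the group on C3: in the dimethylcarbamoyl member a carbonyl carbon bonded to a dimethylamino nitrogen, in the acetyl member a carbonyl carbon bonded to a methyl group. The left-hand side of each reaction holds two molecules. One is nitrous oxide, the chain O1, N4, N6, with a formal positive charge on N4 and a formal negative charge on N6. The other is an alkene whose C3-C7 double bond joins a methylene carbon, C7, to C3, which also bears a methyl group. The right-hand side holds one molecule, a five-membered ring running O1, N4, N6, C7, C3. Two bonds are new there: O1-C3 and N6-C7. C3-C7 drops to a single bond, and O1-N4 drops to a single bond. The formal charges on N4 and N6 are gone from the right-hand side. On the left-hand side the changed group sits on the alkene carbon C3; on the right-hand side it sits on the ring carbon C3, bonded to O1 and C7. On both sides its carbonyl carbon is joined directly to an atom whose bonds change, and the dimethylamino nitrogen or the acetyl methyl carbon stands one bond further off.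

What is compared throughout is the electronic reaction energy at B3LYP-D3(BJ)/def2-SVP; a difference of 1.0 kcal/mol or less is too close to call; above that, the lower reaction energy is the more negative or less positive one; the same structures, those optimised in the gas phase, are used in both media; one definition serves both members: right-hand side less left-hand side, taken between the separate, relaxed molecules of the two sides. In the gas phase the dimethylcarbamoyl member shows a reaction energy of -9.3 kcal/mol, the acetyl member one of -6.3 kcal/mol: a difference of 3.0 kcal/mol, and the dimethylcarbamoyl member lies lower. The dimethylcarbamoyl member has a reaction energy of -9.6 kcal/mol in a conductor-like polarizable continuum model of toluene, the acetyl member one of -7.1 kcal/mol, so that the dimethylcarbamoyl member lies 2.5 kcal/mol lower. On paper, the acetyl member's reaction forwards and the dimethylcarbamoyl member's backwards add up to an exchange, whose energy is the acetyl member's reaction energy less the dimethylcarbamoyl member's. The dimethylcarbamoyl member's reaction energy shifts by -0.3 kcal/mol between the gas phase and the conductor-like model of toluene; the acetyl member's shifts by -0.8 kcal/mol; the difference reads +3.0 kcal/mol in the gas phase and +2.5 kcal/mol in the conductor-like model of toluene and so changes by 0.5 kcal/mol. Within the class (242 counted pairs from 211 reactions), the median sizes are 1.0 kcal/mol for the shift of a reaction energy and 0.3 kcal/mol for the change of a difference; in eight pairs out of ten the change stays at 0.6 kcal/mol or less; a lower member can be named in the gas phase in 177 pairs: in the conductor-like model of toluene the same member is lower in 166, the other in none, and the call is too close in 11; this pair was itself counted for the class. Looking ahead to the next pair of this class, carry the difference in the gas phase over unchanged; eight times out of ten the difference in the conductor-like model of toluene lies within 0.6 kcal/mol of that; the ranking is kept in 166 of 177 ranked pairs; one reaction energy alone shifts by 1.0 kcal/mol in the median, at least double the 0.3 kcal/mol of a difference; whether the continuum model is right in itself, these counts do not say. Held against that rule, this pair's difference changes by 0.5 kcal/mol, within the rule's 0.6 kcal/mol; and the dimethylcarbamoyl member keeps the lower reaction energy from the gas phase to the conductor-like model of toluene.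

How often such an estimate holds was counted on some computed cases of the class; for further cases it may hold less often.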